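In `C/[N+:6]([CH2-:1])=[CH:9]/[C:2](C)=O.C/[CH:7]=[CH:5]/C=O>>C[N:6]1[CH2:1][C@H:5](C=O)[C@@H:7](C)[C@@H:9]1[C:2](C)=O`, the reacting carbon C9 carries an acetyl group, whereas C1 is a bare methylene end, and N6 between them bears a methyl group. On the other molecule, C5 carries a formyl group and C7 a methyl group. The step drawn here, read from left to right, is a 1,3-dipolar cycloaddition of an azomethine ylide to an alkene. Partner A is `[CH2-:1]/[N+:6](C)=[CH:9]\[C:2](C)=O`, which bears C1, C2, N6 and C9, and partner B is `C/[CH:7]=[CH:5]/C=O`, which bears C5 and C7. C9-C7 and C1-C5 are the two new bonds, and C7-C5 and N6-C9 each drop to a single bond. The drawn product holds a five-membered ring of four carbons and one nitrogen. In that ring C5, C7 and C9 keep their groups, and C1 remains a methylene.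

From these structures the forecaster reasoned that C1 should be the nucleophilic end of the ylide, with nothing on it to slow its approach. It reasoned that the acetyl group should drain charge from C9 and encumber that end. The forecaster thought the methyl on C7 and the acetyl on C9 would push apart. The forecaster concluded that C1-C5 would be further along than C9-C7 at the saddle point, and that C9-C7 would stay the longer contact. The forecaster argued that the carbonyl group on the ylide should slow the reaction, and that the acceptor in partner B should offset this.

How long are the forming bonds at the transition state? The optimised exo structure has a single imaginary frequency of 336i cm-1 and 2.31 Å for C9-C7 and 2.33 Å for C1-C5 at the transition state. The forecast of 2.48 Å for C9-C7 turned out 0.17 Å too long. At the methylene end, the forecast of 2.20 Å for C1-C5 turned out 0.13 Å too short, which counts as a hit.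

How far has each bond come at this point? Bond orders are Wiberg bond orders in the IAO basis and charges are IAO charges, at B3LYP-D3(BJ)/def2-SVP. The bond order of C9-C7 at the transition state, 0.32, and that of C1-C5, 0.30, are about the same. C9-C7 has made 34% of its change in bond order at the transition state, and C1-C5 has made 31% of its change in bond order. Turning to the sequence of the two bonds, the blind forecast that C1-C5 would be further along than C9-C7 at the transition state does not hold: C9-C7 and C1-C5 are about equally far along at the transition state. Along the path C9-C7 and C1-C5 change together, with a synchronicity of 0.95 at the transition state. The alkene bond of partner B stands at a bond order of 1.46 for C7-C5 at the transition state. This is an early transition state, and the path has a single stage.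

Which partner gives up charge on the way to this structure? The frontier orbitals come first: the gap from the HOMO of partner A to the LUMO of partner B at B3LYP-D3(BJ)/def2-SVP, 3.5 eV, is smaller than the gap from the HOMO of partner B to the LUMO of partner A at B3LYP-D3(BJ)/def2-SVP, 5.7 eV. In the transition state itself, partner A has given up 0.17 e of charge at the transition state, and partner B has taken up 0.17 e of charge at the transition state.

The next question concerns energy. What follows is electronic energy at ωB97M-V/def2-TZVP on geometries from B3LYP-D3(BJ)/def2-SVP in the gas phase, with each barrier counted from the complex of the two partners, wherever nothing else is named. What does it cost to bend each partner into shape? The electronic distortion energy of partner A at B3LYP-D3(BJ)/def2-SVP in the gas phase, 11.6 kcal/mol, is larger than that of partner B, 9.3 kcal/mol. Against these costs stands an electronic interaction energy of -21.8 kcal/mol between the two distorted partners at the transition state at B3LYP-D3(BJ)/def2-SVP in the gas phase.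

How high is the pass between complex and product? The calculation gives a barrier of 10.9 kcal/mol at ωB97M-V/def2-TZVP//B3LYP-D3(BJ)/def2-SVP in the gas phase, in electronic energy, above the complex of the two partners. The blind forecast of 11.0 kcal/mol for the barrier in electronic energy above the complex of the two partners at ωB97M-V/def2-TZVP//B3LYP-D3(BJ)/def2-SVP in the gas phase turned out 0.1 kcal/mol too high, which counts as a hit. Beyond the saddle point the path ends at the pyrrolidine ring of `CC(=O)[C@H]1[C@H](C)[C@@H](C=O)CN1C`, with a reaction energy of -39.4 kcal/mol at ωB97M-V/def2-TZVP//B3LYP-D3(BJ)/def2-SVP in the gas phase, in electronic energy, between the minima at the two ends of the path.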